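Take this step as drawn, and look with me at the groups on and next to its reacting atoms: `O=[N+]([O-])c1cccc([N+:4](=[CH2:1])[CH-:9]/[CH:3]=[CH:6]\[CH3:5])c1>>O=[N+]([O-])c1cccc([N:4]([CH3:1])/[CH:9]=[CH:3]\[CH:6]=[CH2:5])c1`. The step drawn here, read from left to right, is a [1,6] shift of hydrogen from a methyl group, cis to the dipole on the far carbon of the vinyl group, to the methylene end of a vinyl azomethine ylide, giving an N-methyl-1-aminodiene.

What does the left side hold? It holds one molecule with separated formal charges at its centre: N4 carries the plus charge, and C9, bonded to it, carries the minus charge. On N4 you find a phenyl ring, and that ring has a nitro group meta to N4. C1 is the methylene end, doubly bonded to N4 and carrying two hydrogens. C5 is the methyl group at the end of the chain, and H5 is one of its three hydrogens. The one double bond of that chain is C6-C3.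

What does the right side hold? You have one molecule again, and the formal charges at N4 and C9 are gone. C1 is now a methyl group carrying the former H5, and C5 is a methylene end with two hydrogens. Which bond is new? H5-C1 forms. Which bond is gone? H5-C5 breaks. What happens to the bonds between the heavy atoms? N4-C1 drops to a single bond, and so does C6-C3. C3-C9 rises to a double bond, and C5-C6 rises to a double bond. The diene on the right runs from C9 to C5, and N4 sits on its C9 end.

Energies, geometries and harmonic frequencies alike come from B3LYP-D3(BJ)/def2-SVP, gas phase; each reaction energy is the difference between the reactant and the product, each at its lowest located minimum: what the product side has, less what the reactant side has; in this class one molecule becomes another; free energies are for ideal gases at 298.15 K, each species at 1 atm; the entropy term of a correction is minus that temperature times the change of entropy, so a loss of entropy gives it a plus sign. This step's reaction energy: -28.7 kcal/mol in electronic energy, -25.8 kcal/mol in free energy; the correction is +2.9 kcal/mol. The number of molecules stays the same, so translation and nearly all rotation carry over: the entropy term alone comes to +1.6 kcal/mol; zero-point energy and thermal enthalpy account for the other +1.3 kcal/mol of the correction. Over all 17,607 computed steps in which one molecule becomes another, whatever their class, none larger than 26 non-hydrogen atoms, the median correction is +0.1 kcal/mol, four in five from -1.6 kcal/mol to +3.1 kcal/mol; a step of an unknown class can go by the rule by the count of molecules: its electronic reaction energy alone, with a margin of 3.0 kcal/mol. In this one class 127 steps are counted: median correction +1.4 kcal/mol, four fifths of them between +0.3 kcal/mol and +2.5 kcal/mol; the step told here stands over that range. Knowing the class sharpens the estimate: add 1.4 kcal/mol to the electronic reaction energy of a further step to reach the one in free energy, margin 1.1 kcal/mol, the greatest distance from the median inside that range; at least four in five of the counted steps lie within it; what the margin covers is the correction's spread, not the error of a reaction energy; 1.1 kcal/mol on a median correction of 1.4 kcal/mol: more than half: what the class adds for a further step is the direction of the correction more than a number. Here the rule by the count of molecules leaves -28.7 kcal/mol as it stands, and the calculation gives -25.8 kcal/mol: a gap of 2.9 kcal/mol, inside that rule's margin of 3.0 kcal/mol. Worked with the class's median, -28.7 kcal/mol plus 1.4 kcal/mol comes to -27.3 kcal/mol, which lies 1.5 kcal/mol from the computed -25.8 kcal/mol, outside the class's margin of 1.1 kcal/mol; here the class's rule comes nearer.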